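`Cl[C:4][CH2:8]C1CCC1`

Which bonds have to be made and broken between H8, C4 and C8? Read them off the reaction as drawn: `Cl[C:4][CH2:8]C1CCC1>>Cl/[CH:4]=[CH:8]/C1CCC1`. The step drawn here, read from left to right, is a 1,2-shift of hydrogen in a singlet carbene.

Take the left side as you meet it. What is C4? It is the carbene carbon: it carries the chlorine and C8, those two bonds are all it has, and no hydrogen stands on it. What is C8? A methylene carbon: it carries H8, a second hydrogen with no label, C4 and a cyclobutyl group. That cyclobutyl group is a ring of four carbons joined by single bonds, and it stands unchanged on the left and on the right.

Now the right side. Where has H8 gone? It sits on C4. H8-C4 is the new bond and H8-C8 is lost: one bond to hydrogen forms, one breaks, and the same hydrogen is in both. What becomes of the link between the two carbons? C8-C4 rises to a double bond. Count the neighbours on C4 now: the chlorine, H8 and C8. Count them on C8: the unnamed hydrogen, the cyclobutyl group and C4. The product is an alkene with chlorine on one end, and as drawn the chlorine and the cyclobutyl group stand on opposite sides of the double bond between C4 and C8.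

What does this step bear at the reacting atoms, beyond the hydrogen on the move? On C4, one chlorine atom, there on both sides of the arrow. On C8, the cyclobutyl group, bonded through a ring carbon and sitting right next to the carbene carbon. Neither drawing has a formal charge. The chlorine stays on C4 and the cyclobutyl group stays on C8. Those three bonds, H8-C4, H8-C8 and C8-C4, are the whole of the change.

A bond's progress is the share made of its change in Wiberg bond order from end to end of the path; the energies, electronic, in the gas phase, at B3LYP-D3(BJ)/def2-SVP, count from the minimum at the reactant end of the path. 9.5 kcal/mol is the barrier, -61.4 kcal/mol the reaction energy. The saddle point has H8-C4 at 1.32 Å (bond order 0.45) and H8-C8 at 1.31 Å (bond order 0.46). The 74 steps of its class, computed alike, have a median of 48% for how far the two forming and breaking bonds have come at the saddle point, and eight of ten lie between 38% and 52%; here it is 46% on the mean: this step lies inside that span. Of these steps the half with a reaction energy of -53.6 kcal/mol or under has its saddle points at a median of 44%, the other half at 51%: in this class the bonds have come less far at the saddle points of the more downhill steps; this step is of the more downhill half. Beside two other classes computed alike, from the most downhill on, each with its median reaction energy and the median of how far the bonds have come at its saddle points: this step's class, 74 steps: -53.6 kcal/mol, 48%; an electrocyclic ring opening of a cyclobutene, 210 steps: -9.5 kcal/mol, 45%; a retro-Diels-Alder loss of an alkyne from a 7-oxanorbornadiene to a furan, 181 steps: +11.1 kcal/mol, 60%. Within 10 points of the median of this step's class: there lie eight of ten or more of its steps, and so much a next step of the class has to allow for; less far the more downhill that next step is.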